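The drawing `[CH2:7]=[O+:9][O-:2].CC(=O)[C:6](C)=[CH2:4]>>CC(=O)[C@@:6]1(C)[O:2][O:9][CH2:7][CH2:4]1` puts an acetyl group and a methyl group on C6 of the alkene, with two hydrogens on C4, and two hydrogens on C7 of the carbonyl oxide.

As drawn, from left to right, this step is a 1,3-dipolar cycloaddition of a carbonyl oxide to an alkene.

What are the two molecules on the left? The carbonyl oxide `[CH2:7]=[O+:9][O-:2]` is a chain of C7, O9 and O2, with a formal positive charge on the central O9 and a formal negative charge on the terminal O2. The alkene `[CH2:4]=[C:6](C)C(C)=O` is also a ketone, whose carbonyl carbon is bonded to the alkene carbon C6.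

What stands on the right? The product `CC(=O)[C@:6]1(C)[CH2:4][CH2:7][O:9][O:2]1` is one molecule, a saturated ring of five atoms with two adjacent oxygens and no formal charges. It is drawn with one configuration at C6, its one stereocentre.

Which bonds change? Two bonds form, C7-C4 and O2-C6. C7-O9 drops to a single bond, and C4-C6 drops to a single bond.

All energies are electronic energies in the gas phase; both levels are run on one set of geometries, from B3LYP-D3(BJ)/def2-SVP; each reaction energy is taken between the separate, relaxed molecules of the two sides.

The reaction energy of this step is -68.7 kcal/mol at B3LYP-D3(BJ)/def2-SVP, -72.7 kcal/mol at ωB97M-V/def2-TZVP: the reaction energy shifts by -4.0 kcal/mol.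

Within the class, over 241 counted steps, the median shift is -4.2 kcal/mol and eight of ten fall between -5.1 kcal/mol and -3.0 kcal/mol; among those counted, this step lies inside that span.

For a further step of this class, the class's rule gives that step's reaction energy at ωB97M-V/def2-TZVP as the one at B3LYP-D3(BJ)/def2-SVP less 4.2 kcal/mol; 1.2 kcal/mol is the margin (how far that span reaches from its median); that margin is on the change of level alone.

On this step: -68.7 kcal/mol less 4.2 kcal/mol gives -72.9 kcal/mol; the calculation at ωB97M-V/def2-TZVP has -72.7 kcal/mol, a gap of 0.2 kcal/mol, inside the margin.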